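`FC(F)(F)/[CH:9]=[CH:2]/COC/[CH:4]=[CH:8]/[CH:7]=[CH:5]/F`

The reactant is an open chain with two reacting ends. A fluorine sits on C5, the outer carbon of a run of four carbons, C5, C7, C8 and C4, in which C5-C7 and C8-C4 are drawn double and C7-C8 single. A trifluoromethyl group sits on C9, whose double-bond partner is C2. From C2 a methylene leads to the ether oxygen, and a second methylene leads on to C4, so the chain links the two reacting units through three atoms. Written with atom labels, the step runs `FC(F)(F)/[CH:9]=[CH:2]/COC/[CH:4]=[CH:8]/[CH:7]=[CH:5]/F>>FC(F)(F)[C@H:9]1[C@@H:5](F)[CH:7]=[CH:8][C@H:4]2COC[C@@H:2]21`. The step drawn here, read from left to right, is an intramolecular Diels-Alder reaction.

Two bonds form, C5-C9 and C4-C2. C5-C7, C8-C4 and C9-C2 each drop to a single bond, and C7-C8 gains double-bond character. The product as drawn holds a six-membered carbocycle fused to a five-membered ring that contains the ether oxygen.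

From these structures one would expect the short tether to force C4 and C2 close together, so C4-C2 should change before C5-C9. The forecaster reasoned that the trifluoromethyl group and the fluorine would hold back C5-C9. It expected a single transition state with no intermediate, so the path should run in one stage. The transition state should be central. The forecaster argued that unequal progress of the two bonds would push the barrier upward.

Unless the sentence names something else, read every energy as electronic energy at B3LYP-D3(BJ)/def2-SVP in the gas phase and every barrier as measured from the minimum at the reactant end of the path. By bond order is meant the Wiberg bond order in the IAO basis.

For C5-C9 and C4-C2, 23% of the way along the stretch of the path in which the bonds change, the electronic energy at B3LYP-D3(BJ)/def2-SVP in the gas phase lies 15.0 kcal/mol above the minimum at the reactant end of the path; C5-C9 measures 2.63 Å (bond order 0.11), C4-C2 measures 2.38 Å (0.15).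

Where on this stretch does the transition state lie? The transition state comes at 44% of the stretch of the path in which the bonds change. The blind forecast that the transition state would be central does not hold: judged by how far the bond changes have come at the transition state, 34% on average (under 40% early, over 60% late), the transition state is early; the per cent of the stretch says where it lies on the way, which is another measure.

The climb comes out as a barrier of 22.5 kcal/mol in electronic energy above the minimum at the reactant end of the path at ωB97M-V/def2-TZVP//B3LYP-D3(BJ)/def2-SVP in the gas phase and as a barrier of 18.4 kcal/mol in electronic energy above the minimum at the reactant end of the path at B3LYP-D3(BJ)/def2-SVP in the gas phase. The blind forecast of 27.0 kcal/mol for the barrier in electronic energy above the minimum at the reactant end of the path at B3LYP-D3(BJ)/def2-SVP in the gas phase proved 8.6 kcal/mol too high.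

Do C4-C2 and C5-C9 change together or one after the other? C4-C2 reaches half of its change at 50% of the stretch of the path in which the bonds change, and C5-C9 reaches half of its change at 56% of that stretch. The blind forecast that C4-C2 would change before C5-C9 along the path has the numbers leaning for it: they put C4-C2 ahead, though not by enough on every measure for a firm call.

Again for C5-C9 and C4-C2, 50% of the way along the stretch of the path in which the bonds change, the electronic energy at B3LYP-D3(BJ)/def2-SVP in the gas phase lies 17.9 kcal/mol above the minimum at the reactant end of the path; C5-C9 measures 2.33 Å (bond order 0.38), C4-C2 measures 2.05 Å (0.48).

The point at 50% of that stretch is not the path's end: its energy stands 54.9 kcal/mol above the minimum at the product end of the path. The calculation finds a -37.0 kcal/mol reaction energy in electronic energy between the minima at the two ends of the path at B3LYP-D3(BJ)/def2-SVP in the gas phase.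

How many stages does the path have? The blind forecast that the path would run in one stage holds: the path runs in one stage.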